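`CO[C:9](=[CH2:2])[O:1][CH2:3]/[CH:4]=[CH:6]/C(F)(F)F`

Six atoms carry everything here: O1, C3, C4, C6, C2, C9. At the saddle point these reacting atoms form a ring of six in a chair shape. I start from `CO[C:9](=[CH2:2])[O:1][CH2:3]/[CH:4]=[CH:6]/C(F)(F)F`. C9 holds a methoxy group, the methylene end C2 and O1. O1 is tied to C3. C3 runs on to C4, and C4 to C6, which bears the trifluoromethyl group.

Now I walk round. C2-C6 forms. O1-C3 breaks. That is one new bond and one bond given up. The other four bonds change their order. C9-O1 rises to a double bond. C3-C4 rises to a double bond. C2-C9 drops to a single bond. C4-C6 drops to a single bond. I end at `CO[C:9]([CH2:2][C@@H:6](C(F)(F)F)[CH:4]=[CH2:3])=[O:1]`: a methyl ester, a vinyl group, and C6 as a stereocentre between them. Good, the bookkeeping closes.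

The saddle point and the minima on both sides were optimised at B3LYP-D3(BJ)/def2-SVP. Every other level is a single point on those structures. I fix the convention: unless something else is named, an energy here is an electronic energy at B3LYP-D3(BJ)/def2-SVP in the gas phase, and a barrier is counted from the reactant at its lowest located minimum.

What do I want to know? How high is the barrier? How far does the number differ when I go to another level? How does the reaction energy come out at each?

Shifts come before the barriers. I keep the geometry's own level as the reference and go through the others name by name. To begin, set against B3LYP-D3(BJ)/def2-SVP, B3LYP/6-31G(d)//B3LYP-D3(BJ)/def2-SVP moves the barrier, counted from the reactant at its lowest located minimum, by 0.2 kcal/mol, which counts as about the same, both in electronic energy in the gas phase. Next level: set against B3LYP-D3(BJ)/def2-SVP, PBE0-D3(BJ)/def2-TZVP//B3LYP-D3(BJ)/def2-SVP raises the barrier, counted from the reactant at its lowest located minimum, by 1.9 kcal/mol, both in electronic energy in the gas phase. Then come the two remaining levels, one basis set and then the other. For one of them, set against B3LYP-D3(BJ)/def2-SVP, ωB97X-D/6-311+G(d,p)//B3LYP-D3(BJ)/def2-SVP raises the barrier, counted from the reactant at its lowest located minimum, by 4.5 kcal/mol, both in electronic energy in the gas phase. For its partner, set against B3LYP-D3(BJ)/def2-SVP, ωB97X-D/def2-TZVP//B3LYP-D3(BJ)/def2-SVP raises the barrier, counted from the reactant at its lowest located minimum, by 5.4 kcal/mol, both in electronic energy in the gas phase.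

Now the barriers themselves, same order. Keeping the structures of the saddle point and of the minima on both sides as B3LYP-D3(BJ)/def2-SVP gave them, the barrier in electronic energy above the reactant at its lowest located minimum in the gas phase is 21.0 kcal/mol at B3LYP-D3(BJ)/def2-SVP, 21.2 kcal/mol at B3LYP/6-31G(d), 22.9 kcal/mol at PBE0-D3(BJ)/def2-TZVP, 25.5 kcal/mol at ωB97X-D/6-311+G(d,p) and 26.4 kcal/mol at ωB97X-D/def2-TZVP.

The reaction energies get their own pass. For the geometry's own level the calculation finds a reaction energy in electronic energy between the separate, relaxed molecules of the two sides at B3LYP-D3(BJ)/def2-SVP in the gas phase that comes to -36.1 kcal/mol. Beside it I write a reaction energy in electronic energy between the separate, relaxed molecules of the two sides at B3LYP/6-31G(d)//B3LYP-D3(BJ)/def2-SVP in the gas phase that comes to -36.4 kcal/mol. I move on and note a reaction energy in electronic energy between the separate, relaxed molecules of the two sides at PBE0-D3(BJ)/def2-TZVP//B3LYP-D3(BJ)/def2-SVP in the gas phase that comes to -36.3 kcal/mol. The fourth entry is a reaction energy in electronic energy between the separate, relaxed molecules of the two sides at ωB97X-D/6-311+G(d,p)//B3LYP-D3(BJ)/def2-SVP in the gas phase that comes to -38.7 kcal/mol. The series closes with a reaction energy in electronic energy between the separate, relaxed molecules of the two sides at ωB97X-D/def2-TZVP//B3LYP-D3(BJ)/def2-SVP in the gas phase that comes to -37.3 kcal/mol.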